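`CO[C:3]1=[CH:6][C@H:8](c2ccccc2)[S:4](=O)(=O)[CH2:7]1`

A methoxy group sits on C3 and a phenyl group on C8, and the sulfonyl sulfur S4 lies between C8 and the methylene carbon C7, in the reaction as drawn: `CO[C:3]1=[CH:6][C@H:8](c2ccccc2)[S:4](=O)(=O)[CH2:7]1>>CO[C:3](/[CH:6]=[CH:8]/c1ccccc1)=[CH2:7].O=[S:4]=O`. The step drawn here, read from left to right, is a cheletropic loss of sulfur dioxide from a 3-sulfolene to a diene. The reactant `CO[C:3]1=[CH:6][C@H:8](c2ccccc2)[S:4](=O)(=O)[CH2:7]1` is a five-membered ring of C3, C6, C8, S4 and C7, with a carbon-carbon double bond between C3 and C6 and two oxygens doubly bonded to S4. C8 is its one stereocentre and carries a hydrogen beside the phenyl group. The product side holds two molecules. The first, `[CH2:7]=[C:3](/[CH:6]=[CH:8]/c1ccccc1)OC`, is an open chain running C7, C3, C6, C8, with a double bond at each end: C7 is a terminal methylene, and C8 is the phenyl-bearing terminus. The second, `O=[S:4]=O`, is sulfur dioxide, in which S4 has two oxygens and no bond to carbon. Two bonds break, C8-S4 and C7-S4, and both belong to the same sulfur. The carbons that lose this sulfur are the two termini of the chain. No bond forms between atoms that were unconnected in the ring; among the carbons, only bond orders change. C8-C6 rises to a double bond, C3-C7 rises to a double bond, and C6-C3 drops to a single bond. The methoxy oxygen, attached to a ring double bond in the reactant, is attached to the C3-C7 double bond in the diene. C8 is no stereocentre in the diene, and the C8-C6 double bond is drawn trans, with the phenyl group and C3 on opposite sides. A single level serves throughout, B3LYP-D3(BJ)/def2-SVP in the gas phase, for geometries and harmonic frequencies too; each reaction energy is the difference between the separate, relaxed molecules of the two sides: what the product side has, less what the reactant side has; the class is one in which one molecule becomes two. This step's reaction energy is 4.4 kcal/mol in electronic energy and 1.1 kcal/mol with zero-point energy: a correction of -3.3 kcal/mol. Every vibration keeps some energy even at absolute zero, its zero-point energy; where one molecule splits, some of its vibrations turn into translation and rotation of the two parts, which takes from the product side's zero-point energy. Leaving the class aside and counting all 8,144 computed steps in which one molecule becomes two, none larger than 24 non-hydrogen atoms, the correction has a median of -3.8 kcal/mol, and four in five lie between -5.0 kcal/mol and -2.4 kcal/mol; so a step of no known class is estimated by its electronic reaction energy less 3.8 kcal/mol, with 1.4 kcal/mol as the margin. Within the class, over 493 counted steps, the correction has its median at -3.5 kcal/mol; -3.8 kcal/mol to -3.2 kcal/mol holds four of five; this step lies inside that range. To estimate the reaction energy with zero-point energy of a further step of this class, take 3.5 kcal/mol off its electronic reaction energy and allow 0.3 kcal/mol, as far as that range reaches from the median; a margin here is on the correction alone, not on the reaction energy's own accuracy. On this step the coarser rule gives 0.6 kcal/mol against 1.1 kcal/mol computed: 0.5 kcal/mol apart, inside the coarser rule's margin of 1.4 kcal/mol. The class's rule on this step: 4.4 kcal/mol less 3.5 kcal/mol gives 0.9 kcal/mol, 0.2 kcal/mol from the computed 1.1 kcal/mol, inside the class's margin of 0.3 kcal/mol; on this step the class's rule is the closer of the two. With the geometries unchanged, a better level, ωB97M-V/def2-TZVP, gives this step an electronic reaction energy of +14.2 kcal/mol.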